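Which bonds change in the step `CC(C)O/C=[C:8]1/[CH2:7][C:9](=O)[O:2]1>>CC(C)OC=[C:8]=[CH2:7].O=[C:9]=[O:2]`, and what barrier does the calculation give for it? No new bond has to be made between separate atoms, and two have to be broken, C7-C9 and O2-C8. The step drawn here, read from left to right, is a loss of carbon dioxide from a 4-alkylidene beta-lactone to an allene. The reactant `CC(C)O/C=[C:8]1/[CH2:7][C:9](=O)[O:2]1` holds a four-membered ring of O2, C9, C7 and C8. C9 is the lactone carbonyl carbon: it bears an exocyclic oxygen through a double bond and is single-bonded to the ring oxygen O2 and to C7. C7 is a methylene carbon between C9 and C8. C8 carries O2 and an exocyclic double bond to a methine carbon, and that carbon bears the isopropoxy group through its oxygen. Loss of C7-C9 and O2-C8 opens the ring and splits the molecule in two. C7-C8 rises to a double bond in the allene `[CH2:7]=[C:8]=COC(C)C`, where C7 is a methylene end and C8 is the central carbon, with a double bond on each side. C9-O2 rises to a double bond in the carbon dioxide `O=[C:9]=[O:2]`, where C9 bears two doubly bonded oxygens. Barriers from the reactant at its lowest located minimum, in electronic energy, in the gas phase, on geometries optimised at B3LYP-D3(BJ)/def2-SVP. The barrier of this step: 47.5 kcal/mol at B3LYP-D3(BJ)/def2-SVP; 52.4 kcal/mol at ωB97M-V/def2-TZVP; the move, +4.9 kcal/mol. Among the 60 steps of its class computed alike the median move is +3.9 kcal/mol; between +3.3 kcal/mol and +4.5 kcal/mol lie eight of ten: this step lies over the upper end of that span. To estimate the barrier at ωB97M-V/def2-TZVP of a next step computed alike, take its barrier at B3LYP-D3(BJ)/def2-SVP, add the median of the class and keep 0.6 kcal/mol as allowance; eight of ten or more of the counted steps lay inside. This step's own barriers, 47.5 kcal/mol at B3LYP-D3(BJ)/def2-SVP and 52.4 kcal/mol at ωB97M-V/def2-TZVP, differ by 4.9 kcal/mol; adding the median gives 51.4 kcal/mol and leaves 1.0 kcal/mol: outside the allowance. This step is one of the 60 steps counted.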